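`O=C1CC[N+:8](=[CH2:1])[N-:9]1.C/[CH:2]=[CH:3]\[N+](=O)[O-]>>C[C@H:2]1[N:9]2C(=O)CC[N:8]2[CH2:1][C@H:3]1[N+](=O)[O-]`

`O=C1CC[N+:8](=[CH2:1])[N-:9]1.CCC(=O)/[CH:3]=[CH:2]\C>>CCC(=O)[C@@H:3]1[CH2:1][N:8]2CCC(=O)[N:9]2[C@@H:2]1C`

The pair shown is made of two reactions of a single class: each time, from left to right as drawn, a 1,3-dipolar cycloaddition of an azomethine imine to an alkene.

The nitro member and the propanoyl member share one left-hand molecule: a five-membered ring of two adjacent nitrogen atoms, N8 and N9, two methylene carbons and a carbonyl carbon. N9 is bonded to the carbonyl carbon and carries the negative formal charge; N8 carries the positive formal charge and a double bond to the exocyclic methylene carbon C1. The second left-hand molecule is, in each member, a cis alkene with the double bond C3-C2, in which C2 bears a methyl group. The right-hand side of each reaction is one bicyclic molecule, in which the ring of the left-hand side shares the N8-N9 bond with a new five-membered ring of N8, N9, C2, C3 and C1. Two bonds form, C1-C3 and N9-C2. C1-N8 drops to a single bond, C3-C2 drops to a single bond, and the formal charges on N8 and N9 are gone. The changed group sits directly on C3, an atom whose bonds change, on both sides of each reaction: a nitro group in the nitro member, bonded through its nitrogen, and a propanoyl group in the propanoyl member, bonded through its carbonyl carbon.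

Reactants and products keep their gas-phase structures, and the solvent model is applied to these in a single-point calculation; either member's reaction energy is a difference between the separate, relaxed molecules of the two sides: right-hand side less left-hand side; which member has the lower, that is the more negative, reaction energy is said only for differences above 1.0 kcal/mol; only the medium changes; the reaction energies stay electronic and at B3LYP-D3(BJ)/def2-SVP. Taken in the gas phase, the reaction energy is -44.0 kcal/mol in the nitro member's case and -40.9 kcal/mol in the propanoyl member's: a difference of 3.1 kcal/mol, and the nitro member lies lower. In a conductor-like polarizable continuum model of acetonitrile the nitro member shows a reaction energy of -36.2 kcal/mol, the propanoyl member one of -34.2 kcal/mol; the nitro member's reaction energy is the lower of the two, by 2.0 kcal/mol. Subtracting the nitro member's reaction energy from the propanoyl member's gives the energy of a formal exchange: the propanoyl member's reaction forwards, the nitro member's backwards. The shifts from the gas phase to the conductor-like model of acetonitrile are +7.8 kcal/mol (the nitro member) and +6.7 kcal/mol (the propanoyl member); with its sign, the difference is +3.1 kcal/mol before and +2.0 kcal/mol after the change, 1.1 kcal/mol apart. For this class the count runs over 288 pairs, which draw on 303 reactions: a pair's difference changes by a median of 0.8 kcal/mol, against 5.5 kcal/mol for a reaction energy alone, both as sizes; in eight pairs out of ten the change is 1.6 kcal/mol or less; a lower member is named in the gas phase in 200 pairs; in the conductor-like model of acetonitrile that member stays lower in 165, gives way in 3, and the call is too close in 32; this pair was itself counted for the class. Given a further pair from this class, no correction is applied: the difference in the gas phase is taken over in the conductor-like model of acetonitrile, and eight times out of ten that misses by 1.6 kcal/mol or less; the lower member stays the lower in 165 of 200 pairs that can be ranked; one reaction energy alone shifts by 5.5 kcal/mol in the median, at least double the 0.8 kcal/mol of a difference; the 1.6 kcal/mol reflects how the differences scatter, not how accurate the continuum model is. Held against that rule, this pair's difference changes by 1.1 kcal/mol, within the rule's 1.6 kcal/mol; the nitro member stays the lower member, in the gas phase and in the conductor-like model of acetonitrile.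

How often such an estimate holds was counted on some computed cases of the class; for further cases it may hold less often.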